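Start with the bonds that have to be made and broken in `C/[N:1]=[C:6](\C(F)(F)F)[O:3][c:9]1ccc([N+](=O)[O-])cc1>>C[N:1]([C:6](C(F)(F)F)=[O:3])[c:9]1ccc([N+](=O)[O-])cc1`: C9-N1 forms and C9-O3 breaks. The step drawn here, read from left to right, is a Chapman rearrangement.

Which atoms carry the change? There are four labelled ones for you to watch: C9, O3, C6 and N1. Take the left side through them. N1 carries a methyl group and is joined to C6 by a double bond. C6 carries a trifluoromethyl group and a single bond to O3. O3 links C6 to C9, and C9 is a carbon of a six-membered benzene ring. Where is the nitro group? It stands on that ring, para to C9, on the carbon opposite.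

What else has to happen once C9 has changed partners? Look at the bonds between O3, C6 and N1. O3-C6 rises to a double bond, and C6-N1 drops to a single bond. How many molecules take part? One stands on the left and one on the right, and both hold the same atoms.

So what is new on the right? The benzene ring now hangs on N1 through the new bond C9-N1, and N1 bears three carbons: the methyl carbon, C6 and C9. O3 is now a carbonyl oxygen bonded to C6 alone, which makes the product an amide with the trifluoromethyl group on its carbonyl carbon.

On geometries from B3LYP-D3(BJ)/def2-SVP throughout: electronic energies in the gas phase, with barriers from the reactant at its lowest located minimum. Between B3LYP-D3(BJ)/def2-SVP and ωB97M-V/def2-TZVP this step's barrier moves by -0.8 kcal/mol: from 40.5 kcal/mol to 39.7 kcal/mol. Its class, 117 steps computed alike, has a median of +0.3 kcal/mol for that change, with eight of ten from -0.8 kcal/mol to +1.3 kcal/mol: this step lies at the lower edge of that span. Between B3LYP-D3(BJ)/def2-SVP and ωB97M-V/def2-TZVP the class's median move is small, +0.3 kcal/mol: on a next step of this class computed alike it is the allowance that counts: 1.1 kcal/mol around the barrier at B3LYP-D3(BJ)/def2-SVP with the median added, as in eight of ten or more of these steps. This step's own sum, 40.8 kcal/mol, misses its barrier at ωB97M-V/def2-TZVP by 1.1 kcal/mol: within the allowance; without the median added the miss is 0.8 kcal/mol; this step is one of the 117 steps counted.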